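Question: for the step `C[C:10]([N+](=O)[O-])=[CH2:3].Fc1c(F)c(F)c([C:8](=[O:5])[O:9][OH:1])c(F)c1F>>C[C@:10]1([N+](=O)[O-])[CH2:3][O:1]1.Fc1c(F)c(F)c([C:8]([OH:5])=[O:9])c(F)c1F`, which bonds change, how high is the barrier, and what does the transition state look like?

The first thing the forecaster thought was that the nitro group on C10 would leave the double bond between C3 and C10 poor in electrons. The step drawn here, read from left to right, is an epoxidation of an alkene by a peracid (the Prilezhaev reaction). Partner A is `[CH2:3]=[C:10](C)[N+](=O)[O-]`, which bears C3 and C10, and partner B is `[O:5]=[C:8]([O:9][OH:1])c1c(F)c(F)c(F)c(F)c1F`, which bears O1, O5, H1, C8 and O9. Read off the drawing, C3-O1, C10-O1 and H1-O5 form, while O1-H1 and O1-O9 break. C8 carries O5 and O9 on both sides of the arrow, and H1 ends on O5.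

The forecaster reasoned that the attack by O1 on that double bond should be electrophilic, and that the nitro group should therefore raise the barrier. The forecaster argued that the fluorinated ring of partner B should make that partner a better electrophile and its leaving carboxylate more stable, and that this should partly compensate. The forecaster concluded that a deactivated alkene set against a strongly activated peracid would give one figure for the barrier above the complex of the two partners. For the proton, the forecaster expected the break of O1-O9 and the growth of the carbon-oxygen bonds to run ahead of the transfer from O1 to O5. H1 should still sit on O1, with O1-H1 stretched only slightly from a normal hydroxyl distance. H1-O5 should be shortened and should still be a weak contact between the two atoms. The forecaster reasoned that the deactivated alkene should shift the transition state somewhat toward the products. The forecaster concluded that the lagging proton and the partial carbon-oxygen bonds would keep it central.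

The answer begins with the shape of the path. The path runs in one stage, with a single imaginary frequency of 469i cm-1. The first bond to ask about is the one that holds the proton. In the calculation, the path has O1-H1 at 0.99 Å at the reactant end of the path, then O1-H1 at 1.02 Å at the transition state. The forecast of 1.01 Å for O1-H1 came out 0.01 Å too short, which counts as a hit.

The next distance runs from H1 to O5, the carbonyl oxygen on C8. The optimised transition state has H1-O5 at 1.60 Å. The forecast of 1.72 Å for H1-O5 came out 0.12 Å too long.

O1 must reach both C3 and C10. C3-O1 at the transition state, 1.94 Å, is shorter than C10-O1, 2.12 Å. O1 must also leave O9, the atom that links it to C8. The peroxide link shows O1-O9 at 1.43 Å at the reactant end of the path, then O1-O9 at 1.84 Å at the transition state.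

How far has each bond come? Charges are IAO charges and bond orders are Wiberg bond orders in the IAO basis, at B3LYP-D3(BJ)/def2-SVP. On the carbon side, the bond order of C3-O1 at the transition state, 0.39, is larger than that of C10-O1, 0.27. C3-O1 has covered 43% of the way to its product bond order at the transition state, and C10-O1 has covered 28% of the way to its product bond order. For the two bonds at O1 that break, the bond order of O1-H1 at the transition state, 0.70, is larger than that of O1-O9, 0.51. O1-H1 has covered 11% of the way to its product bond order at the transition state, and O1-O9 has covered 48% of the way to its product bond order. H1-O5 has covered 16% of the way to its product bond order. The several forming and breaking bonds have made 29% of their change in bond order on average. The blind forecast that the transition state would be central does not hold: the saddle point is early.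

On the sequence of events, along the path O1-H1 lags behind O1-O9, and along the path O1-O9 changes before H1-O5. Along the path H1-O5 and O1-H1 change together. The bond changes as a set show a synchronicity of 0.72 at the transition state.

Charge between the partners is the next question: partner A has given up 0.29 e of charge at the transition state, and partner B has taken up 0.29 e of charge at the transition state. At O9 the path has O9 with a charge of -0.15 e at the reactant end of the path, then O9 with a charge of -0.31 e at the transition state.

The energies come at the end of the answer. The level is B3LYP-D3(BJ)/def2-TZVP//B3LYP-D3(BJ)/def2-SVP in the gas phase and the energies are given in electronic energy, unless something else is named; a barrier is counted from the complex of the two partners. For the step from end to end, the calculation places a reaction energy of -51.0 kcal/mol in electronic energy between the minima at the two ends of the path at B3LYP-D3(BJ)/def2-TZVP//B3LYP-D3(BJ)/def2-SVP in the gas phase. Shaping the two partners for the transition state has its price: the electronic distortion energy of partner A at B3LYP-D3(BJ)/def2-SVP in the gas phase, 1.8 kcal/mol, is smaller than that of partner B, 27.6 kcal/mol. The 1.8 kcal/mol of electronic energy to distort partner A, the 27.6 kcal/mol of electronic energy to distort partner B and the electronic interaction energy of -14.5 kcal/mol between them add up to the barrier of 14.9 kcal/mol in electronic energy above the separated molecules at B3LYP-D3(BJ)/def2-SVP in the gas phase. Counted from the complex, the calculation arrives at a barrier of 21.0 kcal/mol in electronic energy above the complex of the two partners at B3LYP-D3(BJ)/def2-TZVP//B3LYP-D3(BJ)/def2-SVP in the gas phase. The blind forecast of 22.0 kcal/mol for the barrier in electronic energy above the complex of the two partners at B3LYP-D3(BJ)/def2-TZVP//B3LYP-D3(BJ)/def2-SVP in the gas phase came out 1.0 kcal/mol too high, which counts as a hit.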